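Student: Can you walk me through what happens in this step, `CC(=O)N1[CH2:4][CH:8]=[C:5](c2ccco2)[CH2:6]1>>CC(=O)n1[cH:4][cH:8][c:5](-c2ccco2)[cH:6]1.[H][H]`?

Tutor: Gladly, and we start with the drawing. On the left is a ring of five atoms: the nitrogen, C4, C8, C5 and C6. The nitrogen carries an acetyl group and is bonded to both C4 and C6. These two carbons are the reacting ones: C4 holds H4 and C6 holds H6. Next to C6 stands C5, which bears the furan ring and is double-bonded to C8, and C8 is in turn bonded to C4. So H4 and H6 start out on two different carbons, separated by the nitrogen on one side of the ring and by C8 and C5 on the other.

As drawn, from left to right, this step is a loss of dihydrogen from a five-membered ring (a 1,4-elimination across the ring).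

On the right, the ring is `CC(=O)n1[cH:4][cH:8][c:5](-c2ccco2)[cH:6]1`, with the furan ring on C5 and the acetyl group on the nitrogen, as before. Beside it stands `[H][H]`. Two bonds break, H4-C4 and C6-H6, and one forms, H4-H6. In the drawn ring, C4-C8 and C5-C6 gain double-bond character and C8-C5 drops to a single bond.

Two conventions will serve us from here on. Unless something else is named, an energy here is an electronic energy at B3LYP-D3(BJ)/def2-SVP in the gas phase and a barrier is counted from the minimum at the reactant end of the path. The charges are IAO charges and the bond orders are of Wiberg's kind, in the IAO basis.

Now let us walk along the path. Look at H4 and H6, on C4 and C6 in the drawing: at 1% of the stretch of the path in which the bonds change, the electronic energy at B3LYP-D3(BJ)/def2-SVP in the gas phase is 28.5 kcal/mol above the minimum at the reactant end of the path, with H4-H6 at 1.68 Å (bond order 0.04), H4-C4 at 1.18 Å (0.87), C6-H6 at 1.17 Å (0.87).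

Where does the transition state lie? 37% of the stretch of the path in which the bonds change lies before the transition state. Early or late is judged here by the bond orders: on average the three forming and breaking bonds have come 46% of their way at the transition state (early under 40%, late over 60%), which makes it central; the place on the way, in per cent of the stretch, is a second measure.

The climb to that saddle point comes out as a barrier that comes to 57.9 kcal/mol in electronic energy above the minimum at the reactant end of the path at B3LYP-D3(BJ)/def2-SVP in the gas phase. Next to it stands a barrier that comes to 60.5 kcal/mol in electronic energy above the minimum at the reactant end of the path at ωB97M-V/def2-TZVP//B3LYP-D3(BJ)/def2-SVP in the gas phase.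

Do the three bonds change together or one after the other? Along the path H4-C4 and C6-H6 change together; along the path H4-C4 and H4-H6 change together; along the path C6-H6 and H4-H6 change together. The path has a single stage.

And how far along the stretch does each bond reach the middle of its change? H4-C4 has made half of its change by 37% of the stretch of the path in which the bonds change, C6-H6 has made half of its change by 38% of that stretch, and H4-H6 has made half of its change by 42% of that stretch.

How do the two breaking bonds compare at the transition state? H4-C4 and C6-H6 are about equally far along at the transition state.

Now look again at H4 and H6, and at C4 and C6: at 76% of the stretch of the path in which the bonds change, the electronic energy at B3LYP-D3(BJ)/def2-SVP in the gas phase is 39.5 kcal/mol above the minimum at the reactant end of the path, with H4-H6 at 0.78 Å (bond order 0.86), H4-C4 at 1.92 Å (0.09), C6-H6 at 1.90 Å (0.10). The path goes on beyond the point at 76% of that stretch: the energy there is still 25.1 kcal/mol above the minimum at the product end of the path. The step as a whole carries a 14.4 kcal/mol reaction energy in electronic energy between the minima at the two ends of the path at B3LYP-D3(BJ)/def2-SVP in the gas phase.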